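`CO[C:3][O:9]C.CS(=O)(=O)[C:6](C)=[CH2:4]`

Two bonds have to be made in this step, C3-C4 and C3-C6, and you can read them off the drawing: `CO[C:3][O:9]C.CS(=O)(=O)[C:6](C)=[CH2:4]>>CO[C@:3]1([O:9]C)[CH2:4][C@@:6]1(C)S(C)(=O)=O`. None has to break outright, but C4-C6 drops to a single bond. What sits on the reacting atoms? C3 holds two methoxy groups, and O9 is the oxygen of one of them. C6 carries a methyl group and the methyl sulfone group, while C4 is a plain methylene end. The product is a three-membered ring.

As drawn, from left to right, this step is an addition of a singlet carbene to an alkene (cyclopropanation). Partner A is `CO[C:3][O:9]C`, which bears C3 and O9, and partner B is `[CH2:4]=[C:6](C)S(C)(=O)=O`, which bears C4 and C6. Before we go on, one convention: by bond order is meant the Wiberg bond order in the IAO basis, by charge the IAO charge, at B3LYP-D3(BJ)/def2-SVP.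

So ask yourself this. Do the two new bonds grow in step? Which partner gives up charge? What does it cost to bend each one into shape?

Now go to the saddle point, which the calculation locates with a single imaginary frequency of 385i cm-1. How far apart are the reacting atoms there? The optimised structure has C3-C4 at 2.00 Å and C3-C6 at 2.69 Å at the transition state. For scale, the finished ring has C3-C4 at 1.49 Å at the product end of the path and C3-C6 at 1.52 Å. And how far has each bond come? C3-C4 has covered 47% of the way to its product bond order at the transition state, and C3-C6 has covered 25% of the way to its product bond order. What of C4-C6, the double bond on its way to a single one? The structure there has a C4-C6 bond order of 1.47. What about the sequence? Along the path C3-C4 changes before C3-C6, and the path runs in two stages through a single transition state, with no minimum between them. Where does the saddle point lie between the two ends? On average the two forming bonds stand at 36% of their change in bond order at the transition state, and the transition state is early.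

Which way does the charge go? Partner A has given up 0.20 e of charge at the transition state, and partner B has taken up 0.20 e of charge at the transition state.

Now for energies. Unless the sentence names something else, read every energy as electronic energy at ωB97M-V/def2-TZVP on geometries from B3LYP-D3(BJ)/def2-SVP in the gas phase and every barrier as measured from the separated molecules. What about the bending? In the calculation, the electronic distortion energy of partner A at B3LYP-D3(BJ)/def2-SVP in the gas phase, 1.8 kcal/mol, is smaller than that of partner B, 9.6 kcal/mol. Once bent, the two partners meet with an electronic interaction energy of -16.6 kcal/mol between the two distorted partners at the transition state at B3LYP-D3(BJ)/def2-SVP in the gas phase. How high is the barrier, then? The calculation gives a barrier that comes to 5.7 kcal/mol above the separated molecules, in electronic energy at ωB97M-V/def2-TZVP//B3LYP-D3(BJ)/def2-SVP in the gas phase. And where does the step end? The computed profile closes with a reaction energy that comes to -40.2 kcal/mol between the separate, relaxed molecules of the two sides, in electronic energy at ωB97M-V/def2-TZVP//B3LYP-D3(BJ)/def2-SVP in the gas phase.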